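What does the transition state look like when `Cc1ccc(C[C:1]#[CH:2])cc1.Cl[B:9](Cl)[Cl:8]>>Cc1ccc(C/[C:1](=[CH:2]/[Cl:8])[B:9](Cl)Cl)cc1` runs, and how high is the barrier?

The forecaster thought of one four-centre movement across the triple bond, with boron attaching to one alkyne carbon and chlorine travelling over to the other. Let us start from the drawing as well, with nothing but the structures in hand. The step drawn here, read from left to right, is a haloboration of an alkyne, boron and the halogen adding to one side over four centres. Partner A is `[CH:2]#[C:1]Cc1ccc(C)cc1`, which bears C1 and C2, and partner B is `Cl[B:9](Cl)[Cl:8]`, which bears Cl8 and B9.

Read the left side slowly. C1 is the inner alkyne carbon, and it carries a methylene group joined to a ring with a methyl group para to it. C2 is the terminal alkyne carbon and carries one hydrogen. B9 carries three chlorine atoms, and Cl8 is the one that moves. On the right side C1 holds the boron and C2 holds Cl8, and the two remaining chlorines stay on B9. Two bonds form, C1-B9 and C2-Cl8, and one breaks, B9-Cl8. C1-C2 is drawn triple on the left and double on the right. The ring and its methyl group take part in none of these changes as drawn.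

What should a person with only these drawings say about the transition state? The forecaster reasoned that the step would start from a complex of partner A and partner B. It reasoned that both alkyne carbons would have to rehybridise and that a chlorine would have to pass around a four-centre arrangement. The forecaster judged that the strength of the boron-chlorine bond would work against the step, and that the bridging ability of chlorine would work for it. The forecaster inferred a figure for the barrier from that balance. It expected B9-Cl8 to be stretched at the transition state yet far from broken. It expected C2-Cl8 to be still long, beyond a normal carbon-chlorine single bond. The forecaster pictured bond making at boron as advanced and the chlorine transfer as only partly done, and it concluded that the transition state would be central.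

Now to the calculation, with the orbitals of the two partners as a way in. The calculation sets the HOMO of partner A at -6.5 eV at B3LYP-D3(BJ)/def2-SVP beside the LUMO of partner B at -1.5 eV at B3LYP-D3(BJ)/def2-SVP. On the other side stand the HOMO of partner B at -8.6 eV at B3LYP-D3(BJ)/def2-SVP and the LUMO of partner A at -0.3 eV at B3LYP-D3(BJ)/def2-SVP. Comparing the two pairings, the gap from the HOMO of partner B to the LUMO of partner A at B3LYP-D3(BJ)/def2-SVP, 8.3 eV, is larger than the gap from the HOMO of partner A to the LUMO of partner B at B3LYP-D3(BJ)/def2-SVP, 5.0 eV.

The path comes next. The path has a single stage, and its transition state has a single imaginary frequency of 235i cm-1.

Take the bond that breaks. The optimised structure runs from a B9-Cl8 distance of 1.75 Å at the reactant end of the path to a B9-Cl8 distance of 1.94 Å at the transition state. The forecast of 2.05 Å for B9-Cl8 came out 0.11 Å too long, which counts as a hit.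

Then the new partner of the chlorine. The product end has a C2-Cl8 distance of 1.74 Å at the product end of the path, and the transition state has a C2-Cl8 distance of 2.43 Å at the transition state. The forecast of 2.50 Å for C2-Cl8 came out 0.07 Å too long, which counts as a hit.

The third distance belongs to the new bond at boron, where the transition state has a C1-B9 distance of 1.70 Å and the product end has a C1-B9 distance of 1.56 Å at the product end of the path.

For the look of the transition state, turn to the bond orders. By bond order is meant the Wiberg bond order in the IAO basis, by charge the IAO charge, at B3LYP-D3(BJ)/def2-SVP. The structure carries C1-B9 with a bond order of 0.65 at the transition state, C2-Cl8 with a bond order of 0.26 and B9-Cl8 with a bond order of 0.80. Bond by bond, C1-B9 has made 65% of its change in bond order, C2-Cl8 has made 24% of its change in bond order, and B9-Cl8 has made 33% of its change in bond order. The three forming and breaking bonds have made 41% of their change in bond order on average. The blind forecast that the transition state would be central holds: the transition state is central.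

As for the sequence, along the path C1-B9 changes before C2-Cl8, and along the path C2-Cl8 and B9-Cl8 change together.

Charge moves as well: partner A has given up 0.32 e of charge at the transition state, and partner B has taken up 0.32 e of charge at the transition state. On the terminal carbon the calculation has a charge of -0.24 e on C2 at the reactant end of the path and a charge of 0.01 e on C2 at the transition state. On the migrating chlorine it has a charge of -0.04 e on Cl8 at the reactant end of the path and a charge of -0.15 e on Cl8 at the transition state.

That leaves the energies. Barriers are counted from the complex of the two partners; unless something else is named they are given in electronic energy, in the gas phase, at B3LYP-D3(BJ)/def2-TZVP//B3LYP-D3(BJ)/def2-SVP. The step has a reaction energy in electronic energy between the minima at the two ends of the path at B3LYP-D3(BJ)/def2-TZVP//B3LYP-D3(BJ)/def2-SVP in the gas phase that comes to -12.5 kcal/mol. The climb to the transition state comes out as a barrier of 23.5 kcal/mol in electronic energy above the complex of the two partners at B3LYP-D3(BJ)/def2-TZVP//B3LYP-D3(BJ)/def2-SVP in the gas phase. The blind forecast of 13.0 kcal/mol for the barrier in electronic energy above the complex of the two partners at B3LYP-D3(BJ)/def2-TZVP//B3LYP-D3(BJ)/def2-SVP in the gas phase came out 10.5 kcal/mol too low.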